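`O=C[c:8]1[cH:5][cH:9]o[cH:2]1.C1CC1[CH:3]=[O:6]`

Student: How high is the barrier of this cycloaddition, and how does the answer depend on the level that is named beside it?

Tutor: Start with the ring of atoms in which the bonds change. At the saddle point the reacting atoms form a ring of six: C9, C5, C8 and C2 from the furan `O=C[c:8]1[cH:5][cH:9]o[cH:2]1`, and C3 and O6 from the aldehyde group of `C1CC1[CH:3]=[O:6]`. The arrangement is endo. Read the drawn structures around that ring. C9-C3 forms and C2-O6 forms, so the aldehyde carbon and its oxygen each become joined to a carbon next to the furan oxygen. C3-O6 drops to a single bond. Inside the furan, C5-C8 rises to a double bond. The formyl group on C8 and the cyclopropyl group on C3 are bonded in `O=C[C:8]1=[CH:5][C@@H:9]2O[C@H:2]1[O:6][C@@H:3]2C1CC1` just as they were at the start. The product is bicyclic, with the old furan oxygen bridging C9 and C2.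

The saddle point and the minima on both sides were optimised at B3LYP-D3(BJ)/def2-SVP in the gas phase. Every other level is a single point on those structures. Two questions are open. What does each of the other levels do to the barrier? And how high is the barrier at each of them?

One convention is needed for all that comes next: unless something else is named, an energy here is an electronic energy at B3LYP-D3(BJ)/def2-SVP in the gas phase, and a barrier is counted from the separated molecules.

Take the shifts, beginning with the level that keeps the basis set of the optimisation. The calculation finds that going from B3LYP-D3(BJ)/def2-SVP to B3LYP/def2-SVP//B3LYP-D3(BJ)/def2-SVP, in electronic energy in the gas phase, raises the barrier, counted from the separated molecules, by 6.3 kcal/mol. Next comes the level that has another name in both of its parts: going from B3LYP-D3(BJ)/def2-SVP to ωB97X-D/6-311+G(d,p)//B3LYP-D3(BJ)/def2-SVP, in electronic energy in the gas phase, raises the barrier, counted from the separated molecules, by 1.8 kcal/mol.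

Now the barriers themselves, in the same order of levels. The geometry's own level has a barrier of 28.4 kcal/mol in electronic energy above the separated molecules at B3LYP-D3(BJ)/def2-SVP in the gas phase. The single point that comes next yields a barrier of 34.7 kcal/mol in electronic energy above the separated molecules at B3LYP/def2-SVP//B3LYP-D3(BJ)/def2-SVP in the gas phase. The remaining single point comes out as a barrier of 30.1 kcal/mol in electronic energy above the separated molecules at ωB97X-D/6-311+G(d,p)//B3LYP-D3(BJ)/def2-SVP in the gas phase.

What is the energy of the bicyclic product against the two separate molecules? For the optimisation's own level the answer is a reaction energy in electronic energy between the separate, relaxed molecules of the two sides at B3LYP-D3(BJ)/def2-SVP in the gas phase that comes to 10.1 kcal/mol. The second level in our order has a reaction energy in electronic energy between the separate, relaxed molecules of the two sides at B3LYP/def2-SVP//B3LYP-D3(BJ)/def2-SVP in the gas phase that comes to 16.3 kcal/mol. For the third, the computed result is a reaction energy in electronic energy between the separate, relaxed molecules of the two sides at ωB97X-D/6-311+G(d,p)//B3LYP-D3(BJ)/def2-SVP in the gas phase that comes to 7.4 kcal/mol.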